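B: How high is the barrier of this step?

A: Take the step as drawn: `c1(c(C)onc1C)-c1ccc(cc1)CNC(=O)c1cnc2n(ncc2[c:1]1[Cl:5])C1CCCC1.C[S-:4]>>C(=O)(NCc1ccc(-c2c(noc2C)C)cc1)c1cnc2c([c:1]1[S:4]C)cnn2C1CCCC1.[Cl-:5]`.

B: Which bonds change?

A: Two bonds at one carbon. C1-S4 forms and C1-Cl5 breaks.

In kind, the step is an attack by an anion at a halogen-bearing aromatic carbon.

B: What surrounds C1?

A: The substrate has a six-membered ring with one nitrogen, fused to a five-membered ring with two nitrogens. C1 lies in the ring with one nitrogen. One neighbour of C1 bears the amide group, and the other is a ring-fusion carbon. The cyclopentyl ring sits on a nitrogen of the five-membered ring, and the amide nitrogen carries a benzyl group that bears a dimethylisoxazole. All of these groups are the same on both sides of the arrow.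

B: And the formal charge?

A: Each side carries one negative charge, on S4 in the reactants and on Cl5 in the products.

B: Then two things are open. How long are C1-S4 and C1-Cl5 at the saddle, and what do those lengths stand beside?

A: The optimised saddle point shows C1-S4 at 2.46 Å and C1-Cl5 at 1.77 Å at the saddle point. Beside these stand a C1-Cl5 distance of 1.72 Å at the reactant end of the path and a C1-S4 distance of 1.76 Å at the product end.

B: Here GFN2-xTB yielded both the charges and the Wiberg bond orders. What are the two bond orders?

A: The computation gives a bond order of 0.36 for C1-S4 in the transition state and a bond order of 0.92 for C1-Cl5.

B: Which partner gives electrons?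

A: In the computed structure, the methanethiolate has given up charge at the saddle point, and the substrate has taken up charge at the transition state.

B: Back to my question, then. What is the barrier?

A: OrbMol v2 (a neural network potential) yielded geometries and energies. Here barriers count from the partners' complex, as gas-phase electronic energy, unless noted. This step has a barrier of 6.2 kcal/mol. A single starting conformer underlies the barrier.

B: And the energy of the products?

A: For the step as a whole, the calculation shows a reaction energy of -30.8 kcal/mol from one end of the path to the other, where the products remain together as one complex. The potential approximates ωB97M-V with def2-TZVPD. A correction fitted to DFT on related steps lowered the energy of the saddle point by three tenths of a kcal/mol.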